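`C/[N:5]=[C:6](\N)[CH:4]=[N+:2]=[CH-:3]`

Before any number is trusted, the bonds that have to change need names. One bond has to be made: N5-C3 forms. No bond has to be broken. The reactant is `C/[N:5]=[C:6](\N)[CH:4]=[N+:2]=[CH-:3]` and the product is `C[n:5]1[cH:3][n:2][cH:4][c:6]1N`.

What can be read off the drawings? In the reactant, C3 is a terminal carbon with a formal negative charge. It is bonded to N2, which bears a formal positive charge, and N2 is bonded to C4. C4 is attached to C6, and C6 carries an amino group and the imine nitrogen N5, which holds a methyl group. The chain thus runs C3, N2, C4, C6, N5, and its two ends are the atoms that have to meet. In the product these same atoms make up a ring of five members, and the formal charges are gone. The reacting atoms at the transition state also form a ring of five atoms.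

What is still open? How long is the gap between N5 and C3 at the reactant end of the path, and how much bonding does it already hold? How high is the barrier? Where on the path does the transition state lie? Does the closure pass through one stage or several? None of this can be taken from a drawing.

A bond order is worth nothing until its kind is known: the bond orders are of Wiberg's kind, in the IAO basis. The same care applies to energies: energies are given in electronic energy at B3LYP-D3(BJ)/def2-SVP in the gas phase, unless something else is named, and a barrier is counted from the minimum at the reactant end of the path.

Now to the start of the path, where the thing to look at is the distance between the chain ends. 1% into the stretch of the path in which the bonds change, the electronic energy at B3LYP-D3(BJ)/def2-SVP in the gas phase stands at 2.7 kcal/mol above the minimum at the reactant end of the path; N5-C3 is 2.76 Å long (bond order 0.11).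

How high does the energy go from the reactant minimum? For the top of the path the calculation gives a barrier in electronic energy above the minimum at the reactant end of the path at B3LYP-D3(BJ)/def2-SVP in the gas phase that comes to 3.1 kcal/mol. Does a second level on the same geometry tell something else? It yields a barrier in electronic energy above the minimum at the reactant end of the path at ωB97M-V/def2-TZVP//B3LYP-D3(BJ)/def2-SVP in the gas phase that comes to 3.0 kcal/mol.

Where does that top stand? By the computed path, the transition state lies at 15% of the stretch of the path in which the bonds change. Measured against the bonds themselves, judged by how far the bond changes have come, the transition state is early.

Is there a resting place anywhere along the way? As for its shape, the path has a single stage.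

How far along must one go to find the new bond at its midpoint? In the calculation, N5-C3 is half changed at 56% of the stretch of the path in which the bonds change.

What remains is to look toward the product end, again at the N5-C3 distance, its bond order and the energy that goes with them. 75% into the stretch of the path in which the bonds change, the electronic energy at B3LYP-D3(BJ)/def2-SVP in the gas phase stands at 25.7 kcal/mol below the minimum at the reactant end of the path; N5-C3 is 1.69 Å long (bond order 0.91).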